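Which bonds change in this selenoxide step, and what sits at its reacting atoms?

Start with the groups as drawn: `CC(C)[C:3](=[CH2:9])[CH2:6][Se@@:1](C)=[O:5]>>CC(C)[C:3]([CH2:9][O:5][Se:1]C)=[CH2:6]`. On the left side, Se1 bears a methyl group, a double bond to the oxygen O5 and a single bond to the methylene carbon C6. C6 is joined to C3, and C3 bears an isopropyl group and a double bond to the methylene end C9. As drawn, from left to right, this step is a [2,3]-sigmatropic rearrangement of an allylic sulfoxide or selenoxide (the Mislow-Evans type). On the right side stands an open chain: a methyl group on Se1, then O5, then C9, then C3, which bears the isopropyl group and a double bond to C6. The new bond is C9-O5, and C6-Se1 is gone. C3-C6 rises to a double bond. C9-C3 drops to a single bond, and Se1-O5 drops to a single bond.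

By reaction energy is meant the difference between the reactant and the product, each at its lowest located minimum; the comparison is of electronic energies in the gas phase; both levels are run on one set of geometries, from B3LYP-D3(BJ)/def2-SVP. This step's reaction energy reads -15.8 kcal/mol at M06-2X/def2-TZVP and -15.0 kcal/mol at ωB97M-V/def2-TZVP, a shift of +0.8 kcal/mol. Within the class, over 139 counted steps, the same change of level shifts the reaction energy by +1.4 kcal/mol in the median, by 0.0 kcal/mol to +2.2 kcal/mol in eight of ten; among those counted, this step lies inside that span. Given a further step of the class, the reaction energy at ωB97M-V/def2-TZVP is estimated as the one at M06-2X/def2-TZVP plus 1.4 kcal/mol; the margin is 1.4 kcal/mol, that span's farthest reach from its median; that margin is on the change of level alone. Worked on this step, -15.8 kcal/mol plus 1.4 kcal/mol makes -14.4 kcal/mol; at ωB97M-V/def2-TZVP the calculation gives -15.0 kcal/mol; the difference, 0.6 kcal/mol, is inside the margin.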